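`C[C:4]#[N+:8][CH2-:5].C[C:1](CC#N)=[CH2:2]>>C[C:4]1=[N:8][CH2:5][CH2:2][C@@:1]1(C)CC#N`

`C[C:4]#[N+:8][CH2-:5].CCC[C:1](C)=[CH2:2]>>CCC[C@@:1]1(C)[C:4](C)=[N:8][CH2:5][CH2:2]1`

As drawn, from left to right, either reaction is a 1,3-dipolar cycloaddition of a nitrile ylide to an alkene.

The cyanomethyl member and the propyl member start from the same ylide. In it, C4 carries a methyl group and a triple bond to N8, the formally positive nitrogen, and N8 is bonded to C5, a formally negative methylene carbon. The alkene partners also share much of their drawing: in each, a terminal methylene carbon, C2, is double-bonded to C1, and C1 carries a methyl group. Two bonds form in each reaction, C4-C1 and C5-C2, and no bond breaks as drawn. The C1-C2 double bond drops to a single bond, the ylide's carbon-nitrogen triple bond becomes a double bond, and the formal charges disappear. The one group that differs stands on C1, an atom that gains a bond. In the cyanomethyl member, this group is a methylene carbon bearing a cyano group; in the propyl member, it is an unbranched chain of three carbons. Each product is a neutral five-membered cyclic imine, with C1, C2, C5, N8 and C4 in ring order. C4 retains its methyl group and has a double bond to N8. C1 is a quaternary carbon bonded to C2, C4, its methyl group and the varied group.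

The geometries come from B3LYP-D3(BJ)/def2-SVP for both kinds of energy, the harmonic frequencies from the same level; which barrier is the lower is said only for gaps over 1.0 kcal/mol; the numbers compared are barriers at B3LYP-D3(BJ)/def2-SVP in the gas phase; a barrier means, for both members, the height above the separated molecules; a free energy here means 298.15 K and an ideal gas at 1 atm for every molecule; at the saddle point the two molecules move as one: of two molecules' translation and rotation only one molecule's is left, and the free energy counts that loss where the electronic energy does not.

The cyanomethyl member comes to a barrier of 2.5 kcal/mol in electronic energy, the propyl member to one of 6.0 kcal/mol; the cyanomethyl member's is the lower by 3.5 kcal/mol.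

In free energy one finds a barrier of 15.8 kcal/mol for the cyanomethyl member and of 18.9 kcal/mol for the propyl member: the cyanomethyl member has the lower barrier, by 3.1 kcal/mol.

Between electronic energy and free energy the two barriers move by +13.3 kcal/mol (the cyanomethyl member) and +12.9 kcal/mol (the propyl member); the gap between the two, counted as the propyl member's barrier less the cyanomethyl member's, changes from +3.5 kcal/mol to +3.1 kcal/mol, by 0.4 kcal/mol.

Over 84 counted pairs, made of 96 reactions of this class, barriers move by 13.1 kcal/mol in the median, gaps by 0.3 kcal/mol, each taken without its sign; in eight of ten pairs the gap moves by 0.7 kcal/mol at most; taken over the 57 pairs whose gap is called in electronic energy: the same order in free energy in 55, the other order in none, too close to call in 2; this pair is one of those counted.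

For a further pair of this class, the gap in electronic energy carries over to free energy as it is, within 0.7 kcal/mol in eight cases of ten; against a gap's 0.3 kcal/mol, a barrier's own median move is 13.1 kcal/mol: twice as much or more; how true the harmonic treatment is lies outside these numbers.

This pair's gap moves by 0.4 kcal/mol, within the allowance of 0.7 kcal/mol; the order of the two holds, with the cyanomethyl member the lower in electronic energy as in free energy.

How often such an estimate holds was counted on some computed cases of the class; for further cases it may hold less often.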